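On the left of `C[C:1]#[N+:4][S-:5].CC(=O)c1ccc([C:2]#[CH:3])cc1>>CC(=O)c1ccc(-[c:2]2[c:1](C)[n:4][s:5][cH:3]2)cc1`, a methyl group sits on C1 of the sulfur compound, and the alkyne has a benzene ring on C2 and one hydrogen on C3. As drawn, from left to right, this step is a 1,3-dipolar cycloaddition of a nitrile sulfide to an alkyne. In the sulfur compound, C1 is joined to N4 by a triple bond, N4 carries a formal plus charge, and S5, at the end of the chain, carries a formal minus charge. C1 and S5 are the two atoms of this molecule that take new bonds. In the alkyne, C2 and C3 are joined by a triple bond, and the benzene ring on C2 carries an acetyl group para to the alkyne. On the right stands one molecule, drawn with no formal charges. It holds a five-membered ring of three carbons, one nitrogen and one sulfur. Two bonds are new: C1-C2 forms between the carbon that bears the methyl group and the carbon that bears the benzene ring, and S5-C3 forms between the sulfur and the carbon that bears the hydrogen. No link between two atoms is gone from the drawing. C1-N4 and C2-C3, each drawn triple on the left, are ring bonds on the right. The methyl group and the benzene ring stand on neighbouring ring carbons. All atoms of both molecules reappear in the product, with no by-product drawn. Energies, geometries and harmonic frequencies alike come from B3LYP-D3(BJ)/def2-SVP, gas phase; in this class two molecules become one; both reaction energies are taken between the separate, relaxed molecules of the two sides, the reactant side's energy being taken off the product side's. This step's reaction energy: -78.6 kcal/mol in electronic energy, -74.2 kcal/mol with zero-point energy; the correction is +4.4 kcal/mol. The correction is a change in zero-point energy, the energy that every vibration keeps even at absolute zero: where two molecules join, part of their translation and rotation turns into new vibrations, which add to the product side's zero-point energy. Class aside, over 22,029 computed steps in which two molecules become one, none larger than 28 non-hydrogen atoms, the median correction is +4.5 kcal/mol, four in five from +3.4 kcal/mol to +5.6 kcal/mol; a step of an unknown class can go by this: add 4.5 kcal/mol to its electronic reaction energy, give or take 1.1 kcal/mol. That count is mostly of cycloadditions, though, and a whole class of any kind can lie outside its margin. +4.1 kcal/mol is the median correction of 396 counted steps of this one class; four in five of them lie from +3.6 kcal/mol to +4.8 kcal/mol; the step told here stands inside that range. The class's rule gives a further step's reaction energy with zero-point energy as its electronic reaction energy plus 4.1 kcal/mol, give or take 0.7 kcal/mol (how far that range reaches from its median); it is the correction's spread that the margin measures: how accurate the reaction energy is at this level is another matter. Worked on this step, the rule by the count of molecules gives -74.1 kcal/mol; computed: -74.2 kcal/mol; 0.1 kcal/mol apart, inside the count's margin of 1.1 kcal/mol. By the class's median, -78.6 kcal/mol plus 4.1 kcal/mol, the estimate for this step is -74.5 kcal/mol: a gap of 0.3 kcal/mol to the computed -74.2 kcal/mol, inside the class's margin of 0.7 kcal/mol; of the two the rule by the count of molecules lands nearer.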